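Two bonds have to be made and one broken in the step `C[C:1](C)=[O+:8][O-:5].CCC(=O)C[SH:6]>>CCC(=O)C[S:6][C:1](C)(C)[O:8][OH:5]`: C1-S6 and O5-H6 form, and S6-H6 breaks. The step drawn here, read from left to right, is an addition of the S-H bond of a single thiol molecule across a carbonyl oxide, computed in the gas phase. The left side holds two molecules. One is `C[C:1](C)=[O+:8][O-:5]`, in which C1 carries two methyl groups and a double bond to O8; O8 bears a formal positive charge, and O5, bonded to O8 alone, bears a formal negative charge. The other is `CCC(=O)C[SH:6]`, in which S6 holds H6 and a methylene group, and that methylene group stands next to a carbonyl group that carries an ethyl group. The right side holds a single molecule, `CCC(=O)C[S:6][C:1](C)(C)[O:8][OH:5]`. There C1 is bonded to S6, to O8 and to the two methyl groups, so it has four single bonds. C1-O8 drops to a single bond, and both formal charges are gone. O5 now holds the former H6, and the two oxygen atoms remain bonded to each other. The carbonyl group and the ethyl group are drawn alike on both sides. H6 thus passes from S6 to O5, and S6 gains a bond to C1.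

The path now runs from the reactant end to the product end. Unless something else is named, barriers are counted from the complex of the two partners and given in electronic energy, in the gas phase, at B3LYP-D3(BJ)/def2-SVP. Throughout, by bond order is meant the Wiberg bond order in the IAO basis. The atoms to look at are C1, S6, O5 and H6, the four atoms of the bonds that form or break. In the calculation, 1% into the stretch of the path in which the bonds change, the electronic energy at B3LYP-D3(BJ)/def2-SVP in the gas phase stands at 2.1 kcal/mol above the complex of the two partners; C1-S6 is 2.92 Å long (bond order 0.08), O5-H6 is 1.79 Å long (0.11), S6-H6 is 1.39 Å long (0.86). Where does the transition state lie? The transition state lies at 24% of the stretch of the path in which the bonds change. The climb to this saddle point comes to a 4.1 kcal/mol barrier at B3LYP-D3(BJ)/def2-SVP in the gas phase, in electronic energy, above the complex of the two partners. Beside it stands a 6.2 kcal/mol barrier at ωB97M-V/def2-TZVP//B3LYP-D3(BJ)/def2-SVP in the gas phase, in electronic energy, above the complex of the two partners. How far have the bonds come in bond order there? At the transition state the three forming and breaking bonds stand, on average, at 27% of their change in bond order; under 40% counts as early and over 60% as late, so it is early; the per cent of the stretch measures something else, the place on the way. And do O5-H6 and S6-H6 change together or one after the other? Along the path O5-H6 and S6-H6 change together. Where does each of the three bonds reach the middle of its change? C1-S6 reaches half of its change at 36% of the stretch of the path in which the bonds change; O5-H6 reaches half of its change at 29% of that stretch; S6-H6 reaches half of its change at 29% of that stretch. The path runs in one stage. The next point told again concerns C1-S6, O5-H6 and S6-H6. 100% into the stretch of the path in which the bonds change, the electronic energy at B3LYP-D3(BJ)/def2-SVP in the gas phase stands at 20.5 kcal/mol below the complex of the two partners; C1-S6 is 1.96 Å long (bond order 0.88), O5-H6 is 0.99 Å long (0.78), S6-H6 is 2.23 Å long (0.10). The path goes on beyond the point at 100% of that stretch: the energy there is still 7.0 kcal/mol above the minimum at the product end of the path. The calculation gives a reaction energy of -27.5 kcal/mol at B3LYP-D3(BJ)/def2-SVP in the gas phase, in electronic energy, between the minima at the two ends of the path.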